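`C=C/[CH:5]=[N+:9](/C)[O-:6].C1[CH:3]=[CH:1]1>>C=C[C@@H:5]1[N:9](C)[O:6][C@H:1]2C[C@@H:3]12`

`C/[N+:9]([O-:6])=[CH:5]/C1CC1.C1[CH:3]=[CH:1]1>>C[N:9]1[O:6][C@@H:1]2C[C@@H:3]2[C@H:5]1C1CC1`

One class holds both reactions shown: taken from left to right as drawn, either one is a 1,3-dipolar cycloaddition of a nitrone to an alkene.

One swap separates the two: the vinyl member carries a vinyl group on C5 of the nitrone, and the cyclopropyl member carries a cyclopropyl group on that same carbon. Left-hand side, for each member: the nitrone, with C5 double-bonded to N9, and N9 bearing a methyl group and O6, with a formal plus charge on N9 and a formal minus charge on O6. Beside it stands cyclopropene, with its C3-C1 double bond and a methylene group bonded to both of those carbons. Right-hand side, for each member: one neutral bicyclic molecule, a five-membered ring of C5, N9, O6, C1 and C3, fused at C3-C1 to the three-membered ring. Two new bonds appear, as C5-C3 forms and O6-C1 forms. C5-N9 drops to a single bond, C3-C1 drops to a single bond, and the formal charges on N9 and O6 are gone. Now the swapped group: on both sides it is bonded directly to C5, an atom whose bonds change, the vinyl group through one carbon of its double bond and the cyclopropyl group through one carbon of its ring. On the right-hand side, C5 is a ring atom bonded to N9 and C3.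

What is compared throughout is the electronic reaction energy in the gas phase; at neither level is a structure relaxed again: reactants and products stand as optimised at B3LYP-D3(BJ)/def2-SVP; either member's reaction energy is a difference between the separate, relaxed molecules of the two sides: right-hand side less left-hand side; two reaction energies within 1.0 kcal/mol of each other are too close to call; otherwise the more negative one is named as the lower.

The vinyl member's reaction energy at B3LYP/def2-SVP amounts to -41.0 kcal/mol, the cyclopropyl member's to -45.2 kcal/mol: a difference of 4.2 kcal/mol, and the cyclopropyl member lies lower.

The reaction energies at B3LYP-D3(BJ)/def2-SVP are -47.3 kcal/mol (the vinyl member) and -52.5 kcal/mol (the cyclopropyl member): a difference of 5.2 kcal/mol, and the cyclopropyl member lies lower.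

The difference, the cyclopropyl member's reaction energy less the vinyl member's, is what a formal exchange would cost or give: the cyclopropyl member's reaction forwards together with the vinyl member's backwards.

The step from B3LYP/def2-SVP to B3LYP-D3(BJ)/def2-SVP changes the reaction energy of the vinyl member by -6.3 kcal/mol and that of the cyclopropyl member by -7.3 kcal/mol; the difference between the two changes by 1.0 kcal/mol, from -4.2 kcal/mol to -5.2 kcal/mol.

For this class the count runs over 542 pairs, which draw on 654 reactions: the median shift of a reaction energy is 7.2 kcal/mol in size, the median change of a difference 0.6 kcal/mol; eight in ten differences change by 1.2 kcal/mol or less; ranking is possible at B3LYP/def2-SVP for 382 pairs: at B3LYP-D3(BJ)/def2-SVP the ranking comes out the same in 344, opposite in 2, too close to call in 36; this pair is one of the pairs counted for the class.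

Looking ahead to the next pair of this class, take the difference as it stands at B3LYP/def2-SVP and use that value at B3LYP-D3(BJ)/def2-SVP: eight pairs out of ten stay within 1.2 kcal/mol; of the 382 ranked pairs the ranking survives in 344; one reaction energy alone shifts by 7.2 kcal/mol in the median, at least double the 0.6 kcal/mol of a difference; whether either level is right in itself, these counts do not say.

In this pair the difference changes by 1.0 kcal/mol, within the rule's 1.2 kcal/mol; and the cyclopropyl member keeps the lower reaction energy from B3LYP/def2-SVP to B3LYP-D3(BJ)/def2-SVP.

How often such an estimate holds was counted on some computed cases of the class; for further cases it may hold less often.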